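`Br[c:4]1o[cH:1][cH:9][cH:7]1.O=C1C=C(Cl)C(=O)[CH:5]=[CH:8]1`

Bromine sits on C4 of the furan ring `Br[c:4]1o[cH:1][cH:9][cH:7]1`, right beside the ring oxygen, and the carbon on the oxygen's other side, C1, carries a hydrogen. Between them lie C7 and C9. In the quinone `O=C1C=C(Cl)C(=O)[CH:5]=[CH:8]1`, C5 and C8 are the two carbons of one ring double bond, each with a hydrogen, and each stands next to a carbonyl carbon. The chlorine sits on the other ring double bond.

The two molecules join to give `O=C1C=C(Cl)C(=O)[C@H:5]2[C@H:1]3O[C@:4](Br)([CH:7]=[CH:9]3)[C@@H:8]12`. As drawn, from left to right, this step is a Diels-Alder reaction. C4-C8 and C1-C5 form, and C8-C5 drops to a single bond. C7-C9 rises to a double bond, while C4-C7 and C9-C1 drop to single bonds. The ring oxygen ends up as a bridge between C1 and C4. The transition state on this path is exo.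

The forecaster reasoned that the two carbonyl groups and the chlorine would make the quinone a strongly electron-poor partner. It reasoned that the furan ring would supply the electron density. The bromine was thought to make its carbon less willing to pyramidalize, which should raise the barrier somewhat. On the energy balance, the forecaster argued that the furan ring would give up its ring stabilization and that the quinone would lose the conjugation of one enone arm. It judged that two new sigma bonds in place of two pi bonds should still leave the products below the reactants.

How high is the climb? The setting, unless another is named: electronic energy, ωB97M-V/def2-TZVP//B3LYP-D3(BJ)/def2-SVP, the gas phase, with a barrier measured from the separated molecules. The calculation finds a barrier of 15.7 kcal/mol above the separated molecules, in electronic energy at ωB97M-V/def2-TZVP//B3LYP-D3(BJ)/def2-SVP in the gas phase. The blind forecast of 16.0 kcal/mol for the barrier in electronic energy above the separated molecules at ωB97M-V/def2-TZVP//B3LYP-D3(BJ)/def2-SVP in the gas phase was 0.3 kcal/mol too high, which counts as a hit.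

Zero-point energy brings a barrier of 16.5 kcal/mol above the separated molecules, in electronic energy with zero-point energy at ωB97M-V/def2-TZVP//B3LYP-D3(BJ)/def2-SVP in the gas phase. The enthalpy of activation is the heat content of the saddle point minus that of the separated molecules: electronic energy plus zero-point and thermal energy, with the pressure-volume term. For this step that kind of energy shows a barrier of 16.1 kcal/mol above the separated molecules, in enthalpy at ωB97M-V/def2-TZVP//B3LYP-D3(BJ)/def2-SVP in the gas phase. At B3LYP-D3(BJ)/def2-SVP in the gas phase, enthalpy in place of electronic energy moves the barrier, counted from the separated molecules, by 0.4 kcal/mol: the two values count as about the same.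

The saddle point stands at a barrier of 30.2 kcal/mol above the separated molecules, in free energy (harmonic, 1 atm) at ωB97M-V/def2-TZVP//B3LYP-D3(BJ)/def2-SVP in the gas phase. At B3LYP-D3(BJ)/def2-SVP in the gas phase, free energy (harmonic, 1 atm) in place of electronic energy raises the barrier, counted from the separated molecules, by 14.5 kcal/mol. A separate treatment of the low modes gives a barrier of 31.0 kcal/mol above the separated molecules, in free energy (low modes after Grimme, 1 atm) at ωB97M-V/def2-TZVP//B3LYP-D3(BJ)/def2-SVP in the gas phase. The standard state comes last, with a barrier of 28.3 kcal/mol above the separated molecules, in free energy (harmonic, 1 M) at ωB97M-V/def2-TZVP//B3LYP-D3(BJ)/def2-SVP in the gas phase and, for the treated low modes, a barrier of 29.1 kcal/mol above the separated molecules, in free energy (low modes after Grimme, 1 M) at ωB97M-V/def2-TZVP//B3LYP-D3(BJ)/def2-SVP in the gas phase.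

The path ends with a reaction energy that comes to -6.0 kcal/mol between the minima at the two ends of the path, in electronic energy at ωB97M-V/def2-TZVP//B3LYP-D3(BJ)/def2-SVP in the gas phase. The geometry method gives a reaction energy that comes to 1.8 kcal/mol between the minima at the two ends of the path, in electronic energy at B3LYP-D3(BJ)/def2-SVP in the gas phase. The separated molecules give a reaction energy that comes to -12.8 kcal/mol between the separate, relaxed molecules of the two sides, in electronic energy at ωB97M-V/def2-TZVP//B3LYP-D3(BJ)/def2-SVP in the gas phase. The blind forecast of -10.0 kcal/mol for the reaction energy in electronic energy between the separate, relaxed molecules of the two sides at ωB97M-V/def2-TZVP//B3LYP-D3(BJ)/def2-SVP in the gas phase was 2.8 kcal/mol too high.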